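Start with what the drawing alone can vouch for. The nitrile oxide `Clc1ccccc1[C:1]#[N+:6][O-:7]` has C1 bonded to the ortho-chlorophenyl ring and to N6, and N6 bonded to O7, a terminal oxygen with no substituent. The alkyne `C[C:8]#[C:2]Br` has a methyl group on C8 and bromine on C2, and a triple bond joins these two carbons. So one reacting end of the nitrile oxide bears a ring and the other bears nothing, while each alkyne carbon bears one group.

What must be settled next is which alkyne carbon meets which end. Two pairings exist, and each is named after the partner of the bromine-bearing carbon C2. On the bromo-bearing carbon at carbon path, drawn as `Clc1ccccc1[C:1]#[N+:6][O-:7].C[C:8]#[C:2]Br>>C[c:8]1[o:7][n:6][c:1](-c2ccccc2Cl)[c:2]1Br`, C1-C2 and O7-C8 form. On the bromo-bearing carbon at oxygen path, drawn as `Clc1ccccc1[C:1]#[N+:6][O-:7].C[C:8]#[C:2]Br>>C[c:8]1[c:1](-c2ccccc2Cl)[n:6][o:7][c:2]1Br`, C1-C8 and O7-C2 form. Two bonds form on each path. Each product has a five-membered ring of O7, N6, C1, C2 and C8, and the two rings differ in where the methyl group and the bromine sit.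

From the structures alone, what would one expect? The forecaster reasoned that bromine would act as a weak pi donor through its lone pairs. That donation should push the largest occupied-orbital coefficient onto C8, the carbon remote from bromine. The forecaster argued that C1 would be the electrophilic end of the dipole, so C1 should pair with C8 and O7 should bond to C2. The forecaster thought that the ring on C1 would lean over the alkyne end it attacks, and that a methyl group would tolerate this far better than bromine. The forecaster expected that the bromo-bearing carbon at oxygen path would have the lower barrier. The forecaster judged that the gap would be clear yet limited, because methyl should be a mild donor that partly offsets the bromine.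

Here the level is ωB97M-V/def2-TZVP//B3LYP-D3(BJ)/def2-SVP in the gas phase, energies are told in electronic energy and a barrier is measured from the separated molecules, save where something else is named. The blind forecast that the bromo-bearing carbon at oxygen path would have the lower barrier does not hold: the barrier in electronic energy above the separated molecules at ωB97M-V/def2-TZVP//B3LYP-D3(BJ)/def2-SVP in the gas phase on the bromo-bearing carbon at carbon path, 15.0 kcal/mol, is lower than that on the bromo-bearing carbon at oxygen path, 17.3 kcal/mol. On the size of the gap, the blind forecast of 2.5 kcal/mol for the gap by which the bromo-bearing carbon at oxygen path would lie below the other, both barriers taken in electronic energy above the separated molecules at ωB97M-V/def2-TZVP//B3LYP-D3(BJ)/def2-SVP in the gas phase, came out 4.8 kcal/mol too large.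

What does that leave for the comparison of the two paths? The bromo-bearing carbon at carbon path is favoured over the bromo-bearing carbon at oxygen path, of the paths computed. In the calculation, the barrier in electronic energy above the separated molecules at ωB97M-V/def2-TZVP//B3LYP-D3(BJ)/def2-SVP in the gas phase of the bromo-bearing carbon at carbon path lies 2.3 kcal/mol below that of the bromo-bearing carbon at oxygen path.

A careful reader will ask what the two saddle points look like. At each transition state the reacting atoms form a ring of five atoms. How far have the forming bonds come there? By bond order is meant the Wiberg bond order in the IAO basis, at B3LYP-D3(BJ)/def2-SVP. For the pairing of C1 with C2, C1-C2 stands at 20% of its change in bond order at the transition state of the bromo-bearing carbon at carbon path, and O7-C8 stands at 17% of its change in bond order. At the transition state of the bromo-bearing carbon at carbon path, C1-C2 and O7-C8 are about equally far along. For the pairing of C1 with C8, C1-C8 stands at 20% of its change in bond order at the transition state of the bromo-bearing carbon at oxygen path, and O7-C2 stands at 17% of its change in bond order. At the transition state of the bromo-bearing carbon at oxygen path, C1-C8 and O7-C2 are about equally far along.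

Where do these saddle points stand along their paths? The transition state is early in both paths. Is there a difference between them in how much bond making has happened, or in how evenly it is shared? The two paths are about the same in the mean share of their change in bond order that the two forming bonds have made and the synchronicity, all at the transition state.

Two questions remain, and the first concerns the far end of each path. What do the two finished rings come to in energy? The reaction energy in electronic energy between the separate, relaxed molecules of the two sides at ωB97M-V/def2-TZVP//B3LYP-D3(BJ)/def2-SVP in the gas phase on the bromo-bearing carbon at oxygen path, -84.9 kcal/mol, is higher than that on the bromo-bearing carbon at carbon path, -87.2 kcal/mol.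

The second concerns the method itself, and a sceptic will want the two barriers from the method that supplied the geometries. The barrier in electronic energy above the separated molecules at B3LYP-D3(BJ)/def2-SVP in the gas phase on the bromo-bearing carbon at oxygen path, 13.4 kcal/mol, is higher than that on the bromo-bearing carbon at carbon path, 11.2 kcal/mol.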